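The forecaster thought of a methoxy group hopping between two carbons across a nitrogen on seeing `C[O:4][C@@H:6](C)/[N:1]=[C:3](/C)N>>C[O:4][C@@:3](C)(N)/[N:1]=[CH:6]/C`. Read the drawing from left to right. In the reactant O4 carries a methyl group and sits on C6, which also bears a methyl group and a hydrogen and is joined to N1. N1 is double-bonded to C3, and C3 carries a methyl group and an amino group. In the product O4 sits on C3, and that carbon bears four groups: methoxy, methyl, amino and N1. C6 keeps its methyl group and its hydrogen. C3-O4 forms and C6-O4 breaks in the same step. C3-N1 drops to a single bond, and C6-N1 rises to a double bond. At the transition state C3, O4, C6 and N1 make a ring of four atoms.

The forecaster reasoned that a shift across three atoms would get poor orbital overlap. It reasoned that nothing around the molecule would stabilise a methoxide anion as it left. It expected the amino and methyl groups on C3 and the lone pair on N1 to ease the climb a little. The forecaster argued that the reactant would keep a conjugated amidine and that the product would have only a simple imine beside a tetrahedral C3. It concluded that the step should run uphill and that the saddle point should be late, close to the product. It expected C3-O4 to be fairly short by then, and it expected C6-O4 to be stretched well beyond a normal length.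

Now to the climb over that ring. Unless something else is named, an energy here is an electronic energy at B3LYP-D3(BJ)/def2-SVP in the gas phase, and a barrier is counted from the minimum at the reactant end of the path. The calculation arrives at a barrier of 56.6 kcal/mol in electronic energy above the minimum at the reactant end of the path at B3LYP-D3(BJ)/def2-SVP in the gas phase. The blind forecast of 48.0 kcal/mol for the barrier in electronic energy above the minimum at the reactant end of the path at B3LYP-D3(BJ)/def2-SVP in the gas phase came out 8.6 kcal/mol too low. Past the saddle point, the step closes with a reaction energy in electronic energy between the minima at the two ends of the path at B3LYP-D3(BJ)/def2-SVP in the gas phase that comes to 11.7 kcal/mol.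

Next come the two carbon-oxygen bonds. The optimised structure has C3-O4 measuring 2.24 Å at the transition state, set against C3-O4 measuring 1.44 Å at the product end of the path. The blind forecast of 1.92 Å for C3-O4 at the transition state came out 0.32 Å too short. The bond being left behind goes from C6-O4 measuring 1.44 Å at the reactant end of the path to C6-O4 measuring 2.13 Å at the transition state. The forecast of 2.05 Å for C6-O4 came out 0.08 Å too short, which counts as a hit.

To see how far each bond has come, note that the bond orders are of Wiberg's kind, in the IAO basis and the charges are IAO charges. The migrating oxygen shows O4 with a charge of -0.41 e at the reactant end of the path, and the saddle point has O4 with a charge of -0.60 e at the transition state. Its new partner shows C3 with a charge of 0.28 e at the reactant end of the path, and the saddle point has C3 with a charge of 0.40 e at the transition state. Inside the ring the saddle point holds C3-O4 with a bond order of 0.25 and C6-O4 with a bond order of 0.32. Beside these stand C3-N1 with a bond order of 1.24 and C6-N1 with a bond order of 1.52. As for the route between the two ends, the path has a single stage. C3-O4 stands at 27% of its change in bond order at the transition state, and C6-O4 stands at 65% of its change in bond order. On average the two forming and breaking bonds stand at 46% of their change in bond order. The blind forecast that the transition state would be late does not hold: the saddle point is central.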